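How high is the barrier of the step drawn here? `[Rh+2:7]<-1<-2<-3<-4(<-[c-]5([c]1(C)[c]4([c]3(C)[c]52C)C)C)([O:3]C(=[O:1])C(C)(C)C)<-[n:5]1c(ncc(c1-c1sc(c[cH:4]1)C)-c1onc(c1)C)[NH:2]CCOC>>[Rh+2:7]<-1<-2<-3<-4<-5([c:4]6c(sc(c6)C)-c6[n:5]1c(ncc6-c1onc(C)c1)[NH:2]CCOC)(<-[c-]1(C)[c]5([c]4([c]2(C)[c]13C)C)C)<-[O:3]=C([OH:1])C(C)(C)C` behind both geometries and energies stands a neural network potential named OrbMol v2. An arrow in the drawing marks a ligand atom that lends electrons to the metal, and arrows from neighbouring carbons stand for one side-on hold. The step is a carbon-hydrogen cleavage at rhodium in which a bound carboxylate takes the hydrogen. The ligands of Rh7 at the start include pentamethylcyclopentadienyl and pivalate. The pivalate sits on the metal through O3, and its second oxygen, O1, stands apart from the metal. N5, a ring nitrogen of a pyrimidine, completes the set on Rh7. On one side of N5, a pyrimidine carbon bears an amino nitrogen with H2 and a methoxyethyl chain. On the other side, a pyrimidine carbon bears a methylthiophene ring, and the next carbon along bears a methylisoxazole ring. In the thiophene, C4 carries H4 and is bonded to the carbon joined to the pyrimidine. The whole is a cation with one charge, computed without a counterion. Which oxygen of the pivalate receives H4, and which atom does the metal gain? By the drawing, Rh7-C4 and H4-O1 form, and C4-H4 breaks. At the finish, Rh7, C4, two carbons and N5 make up a five-membered ring, and the acid stays on the metal through O3. Does C4 reach the metal before its bond is drawn? Though it is not drawn, at the start C4 is in contact with Rh7. Does H2 keep to O3 along the path? Three points give the shape, and the bond being cleaved comes first. C4-H4 is 1.09 Å at the outset and 1.35 Å at the top. The two new bonds follow. At the top Rh7-C4 stands at 2.20 Å; it is 2.61 Å at the outset and 2.04 Å at the finish. H4-O1 moves from 1.30 Å at the top to 0.98 Å at the finish. Two angles describe the transfer: at the top the angle C4-H4-O1 comes to 167°, and the angle O3-Rh7-C4 measures 101° at the top. For the new ring, at the top the angle N5-Rh7-C4 is 77°, at the finish 78°. N5 and O3 stay on the metal at all three points. Rh7-N5 goes from 2.14 Å at the outset to 2.12 Å at the top and to 2.11 Å at the finish, and at the outset Rh7-O3 is 2.07 Å, at the top 2.11 Å, at the finish 2.17 Å. The amino hydrogen answers the earlier question. The distance H2···O3 comes to 2.1 Å at the top, against 2.0 Å at the outset and 2.5 Å at the finish. The energies come last. OrbMol v2 was fitted to ωB97M-V/def2-TZVPD; a small network trained at that level on like steps corrected the electronic energies. Zero-point energy is left out of the electronic energies, and a hydrogen moves in this step. Values are gas-phase electronic energy, measured from the starting form. The step has a 10.0 kcal/mol barrier. The barrier rests on one initial conformer. The barrier counts from the form with a free carboxylate arm, not from the chelate. The second minimum sits 4.7 kcal/mol below the first, and the same profile gives an activation barrier of 14.7 kcal/mol for the way back. The other steps of the cycle were left out.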